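Of the two new bonds that close this ring, which has come further by the top of the climb? Here is the step as drawn: `O=C1CC/[N+:1](=[CH:7]\C2CC2)[N-:3]1.C[N:6]=[CH2:5]>>C[N:6]1[N:3]2C(=O)CC[N:1]2[C@@H:7](C2CC2)[CH2:5]1`. As drawn, from left to right, this step is a 1,3-dipolar cycloaddition of an azomethine imine to an imine. This way round is one of two ways in which these two partners could add; calculation alone does not settle which way such partners take in an experiment. To keep the two molecules apart, partner A is `O=C1CC/[N+:1](=[CH:7]\C2CC2)[N-:3]1`, which bears N1, N3 and C7, and partner B is `[CH2:5]=[N:6]C`, which bears C5 and N6.

Start with partner A. It carries a five-membered ring with a carbonyl group. In that ring N1 bears the formal positive charge and N3 the formal negative charge, and the carbonyl carbon is bonded to N3. N1 is double-bonded to C7, and C7 bears a cyclopropyl group and a hydrogen. Partner B has a double bond between C5 and N6, with a methyl group on N6 and two hydrogens on C5.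

Reading across the arrow, C7-C5 forms and N3-N6 forms. C7-N1 drops to a single bond, and C5-N6 drops to a single bond. The product has two five-membered rings that share a bond. Each new bond joins atoms with different neighbours: the cyclopropyl group stands on C7, and the methyl group on N6. Do the two new bonds grow at one pace, or does one get further?

The transition state here is exo. How long are the new bonds at that point? The optimised structure has lengths of 1.95 Å for C7-C5 and 2.24 Å for N3-N6 at the transition state. The finished bonds come to C7-C5 measuring 1.55 Å at the product end of the path and N3-N6 measuring 1.39 Å.

Charges are IAO charges and bond orders are Wiberg bond orders in the IAO basis, at B3LYP-D3(BJ)/def2-SVP. How far has each new bond come? C7-C5 has covered 54% of the way to its product bond order at the transition state, and N3-N6 has covered 28% of the way to its product bond order. At the transition state, N3-N6 is less advanced than C7-C5. The two bonds giving up their double-bond character stand at C7-N1 with a bond order of 1.22 at the transition state and C5-N6 with a bond order of 1.46. Where does that put the saddle point between the two ends? The saddle point is central, and along the path the bonds change in one stage. The saddle point has a single imaginary frequency of 474i cm-1, and C7-C5 makes up 83% of the stretching of the two forming bonds in the imaginary mode.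

Which partner hands over electrons? Partner A has given up 0.11 e of charge at the transition state, and partner B has taken up 0.11 e of charge at the transition state. On the orbital side, the gap from the HOMO of partner A to the LUMO of partner B at B3LYP-D3(BJ)/def2-SVP, 5.4 eV, and the gap from the HOMO of partner B to the LUMO of partner A at B3LYP-D3(BJ)/def2-SVP, 5.5 eV, are about the same.

How high is the climb? Here the level is ωB97M-V/def2-TZVP//B3LYP-D3(BJ)/def2-SVP in the gas phase, energies are told in electronic energy and a barrier is measured from the separated molecules, save where something else is named. The calculation gives a 14.9 kcal/mol barrier at ωB97M-V/def2-TZVP//B3LYP-D3(BJ)/def2-SVP in the gas phase, in electronic energy, above the separated molecules. What does it cost to bend each partner into shape? The electronic distortion energy of partner B at B3LYP-D3(BJ)/def2-SVP in the gas phase, 12.5 kcal/mol, is smaller than that of partner A, 19.8 kcal/mol. Against that cost stands an electronic interaction energy of -22.7 kcal/mol between the two distorted partners at the transition state at B3LYP-D3(BJ)/def2-SVP in the gas phase.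

Where does the step end? The path closes with a reaction energy of -17.4 kcal/mol at ωB97M-V/def2-TZVP//B3LYP-D3(BJ)/def2-SVP in the gas phase, in electronic energy, between the separate, relaxed molecules of the two sides.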